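Given `[C:6]([O:4][C@:3]([CH:2]1CCCC1)(C1CCN(CC1)CCCOc1ccc(C#N)cc1)c1ccccn1)(C)=[O:9]>>[OH:9][C:6](=[O:4])C.[C:2]1(CCCC1)=[C:3](C1CCN(CC1)CCCOc1ccc(cc1)C#N)c1ccccn1`, how high is the barrier of this step, and where does H2 stand at the transition state?

On seeing these structures the forecaster thought of one concerted act, with O9 reaching over to C2 for H2. This is a loss of acetic acid from an acetate.

Let us read the drawing slowly. In the reactant, C3 carries O4 of the acetate group, a pyridine ring, a piperidine ring and a cyclopentane ring. That last ring joins C3 through C2, the carbon that bears H2. The piperidine nitrogen carries a three-carbon chain, and this chain ends in an oxygen on a benzene ring with a cyano group. On the right of the arrow, the former H2 sits on O9 in acetic acid, and C3 and C2 are joined by a double bond. So O9-H2 forms, and O4-C3 and C2-H2 break. C6-O9 becomes a single bond, C6-O4 becomes double, and C3-C2 becomes a double bond.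

With that picture in hand, the forecaster reasoned that O4-C3 would stretch well ahead of the proton transfer. C3 should then carry substantial cationic character. The forecaster argued that relief as the tertiary centre C3 flattened would lower the barrier. The pyridine ring should give some conjugative help to the developing charge, though the forecaster thought that its nitrogen would make it a weaker donor than a phenyl ring. The forecaster assumed a typical enthalpy barrier for a tertiary acetate in the gas phase, and it reasoned that this help should bring that figure down. The forecaster judged that frozen rotors and the loosening of the breaking bond would nearly cancel, so the free energy barrier should lie close to the enthalpy barrier. From the same ionic picture the forecaster concluded that H2 would lie between C2 and O9, slightly nearer to C2.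

Now for the calculation. Both geometries and energies stem from OrbMol v2, a neural network potential. The potential stands in for ωB97M-V with def2-TZVPD. A small network trained on related steps at the potential's target DFT level corrected each electronic energy. Throughout, gas-phase free energy (298 K, 1 atm, low modes after Grimme) is meant, measured from the starting minimum.

Over the whole step the calculation gives a -8.8 kcal/mol reaction energy from one end of the path to the other, the products lying together as one complex. The climb comes out as a 32.6 kcal/mol barrier. The blind guess of 35.0 kcal/mol for the barrier was 2.4 kcal/mol too high. The barrier comes from one starting conformer.

Let us turn to the structures. The reactant has O4-C3 measuring 1.47 Å at the start of the path, and the computed saddle point shows O4-C3 at 2.21 Å in the transition structure. For the bonds, the Wiberg bond orders are those of GFN2-xTB. The saddle point shows O4-C3 with a bond order of 0.20 at the saddle and C3-C2 with a bond order of 1.29. In the acetate unit the same structure has C6-O9 with a bond order of 1.42 and C6-O4 with a bond order of 1.50. Around H2 it has C2-H2 with a bond order of 0.56 and O9-H2 with a bond order of 0.23.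

Now the distances to H2, which you asked about. In the reactant the computation gives C2-H2 at 1.09 Å at the start of the path, and the saddle point has C2-H2 at 1.21 Å at the saddle. The guess of 1.28 Å for C2-H2 proved 0.07 Å too long. On the oxygen side, the acetic acid has O9-H2 of length 0.98 Å at the product end of the path, and the saddle point has O9-H2 of length 1.48 Å in the transition structure. The guess of 1.36 Å for O9-H2 proved 0.12 Å too short. Thermal terms come from the uncorrected potential.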